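`C[C@@:7]12[CH:1]=[CH:2][C@@H:5]([O:10][C:6]1=O)[CH:11]=[C:8]2C(F)(F)F>>C[c:7]1[cH:1][cH:2][cH:5][cH:11][c:8]1C(F)(F)F.O=[C:6]=[O:10]`

`C[C@:7]12[CH:1]=[CH:2][C@H:5]([O:10][C:6]1=O)[CH:11]=[C:8]2CO>>C[c:7]1[cH:1][cH:2][cH:5][cH:11][c:8]1CO.O=[C:6]=[O:10]`

The two reactions shown share their class: either one, taken from left to right as drawn, is a retro-Diels-Alder loss of carbon dioxide from the bicyclic adduct of a 2-pyrone and an alkyne.

Same in both: the skeleton and the two bonds that go. The left-hand side is one bicyclic molecule with bridgeheads C7 and C5, joined by three two-atom bridges: C1 and C2, C8 and C11, C6 and O10. C7 also carries a methyl group. The right-hand side is two molecules: carbon dioxide, which holds C6 and O10, and a benzene ring made of C7, C1, C2, C5, C11 and C8.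

Two bonds are gone: C7-C6 and C5-O10. No pair of atoms is bonded on the right that is unbonded on the left. O10-C6 rises to a double bond. C7-C1, C7-C8, C2-C5 and C5-C11, all single on the left, gain double-bond character in the ring. C1-C2 and C8-C11, double on the left, are benzene ring bonds on the right.

The one group that changes is the one on C8: trifluoromethyl in the trifluoromethyl member, hydroxymethyl in the hydroxymethyl member. It sits on C8 on both sides. Neither broken bond touches C8, but C8 is next to C7, one end of the broken C7-C6. C11 stands between C8 and C5, one end of the broken C5-O10.

The same structures, those optimised at B3LYP-D3(BJ)/def2-SVP, are used at both levels; lower means further towards the negative; at 1.0 kcal/mol or less apart, two reaction energies are too close to call; gas phase and electronic energy are common to the four reaction energies; for both members the reaction energy is taken between the separate, relaxed molecules of the two sides, right-hand side less left-hand side. Taken at B3LYP-D3(BJ)/def2-SVP, the reaction energy is -48.6 kcal/mol in the trifluoromethyl member's case and -46.6 kcal/mol in the hydroxymethyl member's: the trifluoromethyl member is lower in reaction energy by 2.0 kcal/mol. The trifluoromethyl member has a reaction energy of -44.8 kcal/mol at ωB97M-V/def2-TZVP, the hydroxymethyl member one of -42.6 kcal/mol: a difference of 2.2 kcal/mol, and the trifluoromethyl member lies lower. On paper, the hydroxymethyl member's reaction forwards and the trifluoromethyl member's backwards add up to an exchange, whose energy is the hydroxymethyl member's reaction energy less the trifluoromethyl member's. The shifts from B3LYP-D3(BJ)/def2-SVP to ωB97M-V/def2-TZVP are +3.8 kcal/mol (the trifluoromethyl member) and +4.0 kcal/mol (the hydroxymethyl member); the difference between the two changes by 0.2 kcal/mol, from +2.0 kcal/mol to +2.2 kcal/mol. For 326 pairs from 245 reactions of the class, signs aside, the median is 3.7 kcal/mol for a reaction energy's shift and 0.3 kcal/mol for a difference's change, and 0.6 kcal/mol bounds the change in eight pairs out of ten; ranking is possible at B3LYP-D3(BJ)/def2-SVP for 247 pairs: at ωB97M-V/def2-TZVP the ranking comes out the same in 227, opposite in none, too close to call in 20; that count includes this pair. For a pair of the class that was not counted, carry the difference at B3LYP-D3(BJ)/def2-SVP over unchanged; eight times out of ten the difference at ωB97M-V/def2-TZVP lies within 0.6 kcal/mol of that; the ranking is kept in 227 of 247 ranked pairs; single reaction energies are shifted at least twice as much, 3.7 kcal/mol against 0.3 kcal/mol in the median; what is measured is the change of level, not the error of either level. In this pair the difference changes by 0.2 kcal/mol, within the rule's 0.6 kcal/mol; the ranking is the same both times: the trifluoromethyl member lies lower at B3LYP-D3(BJ)/def2-SVP and at ωB97M-V/def2-TZVP.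

How often such an estimate holds was counted on some computed cases of the class; for further cases it may hold less often.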